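`CO[C:2]1=[CH:3][CH:6]=[CH:4][C@@H:1]1[SiH3:8]>>CO[C:2]1([SiH3:8])[CH:3]=[CH:6][CH:4]=[CH:1]1`

`c1coc([C:2]2=[CH:3][CH:6]=[CH:4][C@H:1]2[SiH3:8])c1>>c1coc([C:2]2([SiH3:8])[CH:1]=[CH:4][CH:6]=[CH:3]2)c1`

The two reactions shown share their class: either one, taken from left to right as drawn, is a [1,5]-sigmatropic shift of a silyl group around a cyclopentadiene ring.

The single change between the two reactions is the group on C2: the methoxy member carries a methoxy group there, bound to the ring through its oxygen atom, and the 2-furyl member carries a 2-furyl group, bound to the ring through the furyl carbon beside the furyl oxygen atom. On the left-hand side of each reaction stands a cyclopentadiene with the silyl group and the changed group on neighbouring ring carbons. On the right-hand side stands an isomer with both groups on one ring carbon. The right-hand side has a bond that the left-hand side lacks, Si8-C2, and the Si8-C1 bond is gone. In the ring, C2-C3 and C6-C4 drop to single bonds, while C3-C6 and C1-C4 rise to double bonds. On the left-hand side, the changed group stands on C2, an atom of the C2-C3 double bond and the direct neighbour of C1, which holds Si8. On the right-hand side, the changed group stands on the same atom, C2, which now also holds Si8.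

One definition serves both members: right-hand side less left-hand side, taken between the reactant and the product, each at its lowest located minimum; only the medium changes; the reaction energies stay electronic and at B3LYP-D3(BJ)/def2-SVP; a difference of 1.0 kcal/mol or less is too close to call; above that, the lower reaction energy is the more negative or less positive one; the four numbers rest on the structures optimised in the gas phase.

The methoxy member's reaction energy in the gas phase amounts to 14.8 kcal/mol, the 2-furyl member's to 8.8 kcal/mol; the 2-furyl member's reaction energy is the lower of the two, by 6.0 kcal/mol.

Taken in a conductor-like polarizable continuum model of acetonitrile, the reaction energy is 14.8 kcal/mol in the methoxy member's case and 9.2 kcal/mol in the 2-furyl member's, so that the 2-furyl member lies 5.6 kcal/mol lower.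

Subtracting the methoxy member's reaction energy from the 2-furyl member's gives the energy of a formal exchange: the 2-furyl member's reaction forwards, the methoxy member's backwards.

The step from the gas phase to the conductor-like model of acetonitrile changes the reaction energy of the methoxy member by 0.0 kcal/mol and that of the 2-furyl member by +0.4 kcal/mol: the difference goes from -6.0 kcal/mol to -5.6 kcal/mol, a change of 0.4 kcal/mol.

For this class the count runs over 127 pairs, which draw on 106 reactions: 0.4 kcal/mol is the median size of a difference's change, 0.2 kcal/mol that of a reaction energy's shift; in eight pairs out of ten the change is 0.6 kcal/mol or less; for the 108 pairs that can be ranked in the gas phase, the ranking in the conductor-like model of acetonitrile is the same in 104, reversed in none and too close to call in 4; that count includes this pair.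

Given a further pair from this class, the difference in the gas phase is kept as the estimate in the conductor-like model of acetonitrile, with 0.6 kcal/mol either way covering eight cases out of ten; the ranking is kept in 104 of 108 ranked pairs; in this class one reaction energy alone shifts no more than a difference changes: 0.2 kcal/mol against 0.4 kcal/mol in the median; the accuracy of the continuum model is not what these counts test.

Carried over unchanged, this pair's difference would be off by 0.4 kcal/mol, within the 0.6 kcal/mol allowed; the ranking is the same both times: the 2-furyl member lies lower in the gas phase and in the conductor-like model of acetonitrile.

How often such an estimate holds was counted on some computed cases of the class; for further cases it may hold less often.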